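The left side holds two small groups of interest: a hydroxyl group on one carbon and an aldehyde oxygen on another. The reaction as drawn is `[CH3:9][OH:8].Fc1cccc(C[CH:3]=[O:2])c1>>[CH2:9]=[O:8].Fc1cccc(C[CH2:3][OH:2])c1`. As drawn, from left to right, this step is an uncatalysed transfer of two hydrogens from an alcohol to a carbonyl group.

What sits at the reacting atoms of the alcohol? The alcohol is methanol, `[CH3:9][OH:8]`. Its carbon, C9, bears O8 and three hydrogens, one of them named H9; the other two carry no label. O8 bears H8 as its only hydrogen. No further carbon stands on C9.

What sits at the reacting atoms of the carbonyl partner? This molecule is the aldehyde `Fc1cccc(C[CH:3]=[O:2])c1`. C3 is doubly bonded to O2 and bears one hydrogen and a methylene group. That methylene group links C3 to a benzene ring of six carbons, and a fluorine stands on the ring, meta to the methylene group.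

Which bonds change? H9 passes from C9 to C3: H9-C9 breaks and H9-C3 forms. H8 passes from O8 to O2: O8-H8 breaks and H8-O2 forms. Two bonds form and two break, all in the same step. C9-O8 rises to a double bond and C3-O2 drops to a single bond; neither of these two carbon-oxygen bonds breaks.

What is new on the right? One product is formaldehyde, `[CH2:9]=[O:8]`, in which C9 bears two hydrogens and a double bond to O8. The other is the alcohol `[OH:2][CH2:3]Cc1cccc(F)c1`, in which C3 now bears two hydrogens and O2 bears the former H8 as a new hydroxyl group.

Counted from the separated molecules: electronic energies, gas phase, geometries from B3LYP-D3(BJ)/def2-SVP throughout.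

The barrier of this step: 21.0 kcal/mol at B3LYP-D3(BJ)/def2-SVP; 25.9 kcal/mol at B3LYP-D3(BJ)/def2-TZVP; the move, +4.9 kcal/mol.

For that change the class's median is +5.4 kcal/mol over 38 steps computed alike; eight of ten lie between +4.4 kcal/mol and +6.1 kcal/mol; this step lies inside that span.

For a next step of this class computed alike: add the class's median to the barrier at B3LYP-D3(BJ)/def2-SVP and allow for 1.0 kcal/mol: so near the sum came to the barrier at B3LYP-D3(BJ)/def2-TZVP in eight of ten or more of these steps.

Tried on this step: 26.4 kcal/mol expected, 25.9 kcal/mol found at B3LYP-D3(BJ)/def2-TZVP: off by 0.5 kcal/mol, inside the allowance.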